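Which bonds have to be made and broken here? Read them from the reaction as drawn: `C[Si](C)(C)C[C:1]1=[CH:7][CH2:5]O[CH2:4]1>>C[Si](C)(C)C[c:1]1[cH:7][cH:5]o[cH:4]1.[H][H]`. As drawn, from left to right, this step is a loss of dihydrogen from a five-membered ring (a 1,4-elimination across the ring). One bond has to be made, H5-H4, and two have to be broken, H5-C5 and C4-H4.

What are you looking at on the left? The reactant is a dihydrofuran: a five-membered ring of four carbons and one oxygen, running C1, C7, C5, the oxygen, C4 and back to C1. Where do the two departing hydrogens sit? C5 and C4 are the two ring carbons bonded to the oxygen. Each is a methylene carbon with two hydrogens, and one hydrogen of each pair is named here after its carbon: H5 on C5, H4 on C4. The unnamed hydrogen stays on each of these carbons.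

And the rest of the ring? C7 bears one hydrogen and is double-bonded to C1. C1 has no hydrogen. It is bonded to C4 and carries the ring's one substituent, a trimethylsilylmethyl group, in which a methylene link joins the ring to a silicon with three methyl groups. The bonds of that group are the same on both sides of the arrow, and so are the two carbon-oxygen bonds of the ring.

What is new on the right? Dihydrogen stands there as a molecule of its own, beside a furan ring. In that ring, C5-C7 rises to a double bond, C1-C4 rises to a double bond, and C7-C1 drops to a single bond.

On geometries from B3LYP-D3(BJ)/def2-SVP throughout: electronic energies in the gas phase, with barriers from the reactant at its lowest located minimum. 52.4 kcal/mol at B3LYP/def2-SVP, 50.3 kcal/mol at B3LYP-D3(BJ)/def2-SVP: this step's barrier moves by -2.1 kcal/mol between the two. Its class, 149 steps computed alike, has a median of -1.5 kcal/mol for that change, with eight of ten from -2.1 kcal/mol to -0.9 kcal/mol: this step lies at the lower edge of that span. The barrier at B3LYP/def2-SVP with the class's median added came within 0.6 kcal/mol of the barrier at B3LYP-D3(BJ)/def2-SVP in eight of ten or more of these steps: allow for as much on a next step of the class. Held against this step: the sum, 50.9 kcal/mol, lies 0.6 kcal/mol from the barrier at B3LYP-D3(BJ)/def2-SVP, 50.3 kcal/mol: inside the allowance.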